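Question: for the step `C1CC1[N+:6](=[CH2:5])[O-:2].C1C[CH:7]=[CH:3]O1>>C1C[C@H:7]2[O:2][N:6](C3CC3)[CH2:5][C@H:3]2O1`, which bonds change, where does the transition state lie, how high is the barrier and what is the reaction energy?

At the reactant end stand two separate molecules. One partner, `C1CC1[N+:6](=[CH2:5])[O-:2]`, has the carbon-nitrogen double bond C5-N6, with C5 as a methylene end. N6 carries the formal positive charge and is also bonded to O2, which carries the formal negative charge, and to a three-membered carbon ring. The other partner, `C1C[CH:7]=[CH:3]O1`, is a five-membered ring with one oxygen in it and the double bond C3-C7 inside that ring. C3 is the alkene carbon bonded to the ring oxygen, and C7 is the alkene carbon bonded to a methylene carbon of the ring. The step drawn here, read from left to right, is a 1,3-dipolar cycloaddition of a nitrone to an alkene.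

The product is `C1C[C@H:7]2[O:2][N:6](C3CC3)[CH2:5][C@H:3]2O1`. In it C5 is bonded to C3 and O2 is bonded to C7, so two bonds form, C5-C3 and O2-C7. C5-N6 drops to a single bond and C3-C7 drops to a single bond. A new five-membered ring closes through O2, N6, C5, C3 and C7, and it shares C3-C7 with the oxygen ring. N6 keeps the three-membered ring, C3 keeps the ring oxygen, and the formal charges are gone. At the transition state the reacting atoms form a ring of five atoms, and this transition state is exo.

The path comes next, and with it energies and bond orders. The setting, unless another is named: electronic energy, B3LYP-D3(BJ)/def2-SVP, the gas phase, with a barrier measured from the complex of the two partners. Throughout, bond orders are Wiberg bond orders in the IAO basis and charges are IAO charges. Along the path the bonds change in one stage.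

Where does the transition state lie? The transition state comes at 48% of the stretch of the path in which the bonds change. The atoms to look at there are C5 and C3, then O2 and C7: at 48% of the stretch of the path in which the bonds change, the electronic energy at B3LYP-D3(BJ)/def2-SVP in the gas phase is 18.4 kcal/mol above the complex of the two partners, with C5-C3 at 2.12 Å (bond order 0.42), O2-C7 at 2.14 Å (0.33). Is this transition state early or late? Judged by how far the bond changes have come, the transition state is early.

How high is the barrier? The calculation arrives at a barrier of 18.4 kcal/mol at B3LYP-D3(BJ)/def2-SVP in the gas phase, in electronic energy, above the complex of the two partners. Beside it stands a barrier of 20.8 kcal/mol at ωB97M-V/def2-TZVP//B3LYP-D3(BJ)/def2-SVP in the gas phase, in electronic energy, above the complex of the two partners.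

Next, look again at C5-C3 and O2-C7: at 75% of the stretch of the path in which the bonds change, the electronic energy at B3LYP-D3(BJ)/def2-SVP in the gas phase is 5.6 kcal/mol above the complex of the two partners, with C5-C3 at 1.76 Å (bond order 0.81), O2-C7 at 1.89 Å (0.65). From the point at 75% of that stretch the energy has 26.0 kcal/mol yet to fall to the minimum at the product end of the path. The step has a -20.4 kcal/mol reaction energy at B3LYP-D3(BJ)/def2-SVP in the gas phase, in electronic energy, between the minima at the two ends of the path.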